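Read from the structures as drawn, the reacting atoms of `C[N:6]=[C:9]=O` are N6, which bears a methyl group, and its neighbour C9, which bears a doubly bonded oxygen; those of `C[C:8](C)=[CH:5]N` are C8, which bears two methyl groups, and C5, which bears one hydrogen and an amino group. The step as drawn is `C[N:6]=[C:9]=O.C[C:8](C)=[CH:5]N>>C[N:6]1[C:9](=O)[C:8](C)(C)[CH:5]1N`. The class of this step gathers steps that start from two molecules, drawn from a public data set and recomputed alike, in each of which, as here, a carbon-carbon bond forms, a carbon-nitrogen bond forms, a carbon-carbon double bond becomes a single bond and a carbon-nitrogen double bond becomes a single bond. The sorting looks at the changing bonds and at which of them share an atom, at nothing beyond in the molecules; the members hold up to 10 non-hydrogen atoms. One partner is methyl isocyanate, in which C9 stands between N6 and the oxygen, with a double bond to each. The other is an enamine, in which C8 and C5 share the carbon-carbon double bond and the amino nitrogen stands on C5. C9-C8 forms between the isocyanate carbon and the dimethyl-substituted alkene carbon. N6-C5 forms between the isocyanate nitrogen and the amino-substituted alkene carbon. C8-C5 drops to a single bond, and N6-C9 drops to a single bond. At the saddle point the reacting atoms form a ring of four atoms. New in the product is a four-membered lactam ring: N6 bears the methyl group, C9 the carbonyl oxygen, C8 both methyl groups, and C5 the amino group and one hydrogen. Gas phase, electronic energies, barriers from the separated molecules; the geometries come from B3LYP-D3(BJ)/def2-SVP. 19.7 kcal/mol at M06-2X/def2-TZVP, 17.4 kcal/mol at ωB97M-V/def2-TZVP: this step's barrier moves by -2.3 kcal/mol between the two. For that change the class's median is -1.0 kcal/mol over 85 steps computed alike; eight of ten lie between -2.0 kcal/mol and -0.4 kcal/mol; this step lies under the lower end of that span. What carries over to a next step computed alike is the barrier at M06-2X/def2-TZVP plus the class's median, with an allowance of 1.0 kcal/mol, as an estimate of the barrier at ωB97M-V/def2-TZVP: of the steps counted, eight of ten or more bear that out. With nothing added this step's barriers at M06-2X/def2-TZVP and at ωB97M-V/def2-TZVP lie 2.3 kcal/mol apart; adding the median gives 18.7 kcal/mol and leaves 1.3 kcal/mol: outside the allowance. This step is one of the 85 steps counted.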